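Notes to self on the fragmentation of `CCOCC=O`. What the forecaster could see: the drawn structures on both sides, the list of bonds that change, the level and the medium. What it could not see: any number of the calculation, so no length, no bond order and no energy.

The structures, for my own orientation. The labelled reaction is `C[CH2:2][O:1][CH2:9][CH:5]=[O:6]>>[O+:6]#[C-:5].C[CH3:2].[O:1]=[CH2:9]`. The reactant is an ether that carries an aldehyde group. O1 sits between the ethyl carbon C2 and the methylene carbon C9, C9 is bonded to the aldehyde carbon C5, and C5 carries H5 and O6. On the product side there are three molecules: `[C-:5]#[O+:6]`, `C[CH3:2]` and `[CH2:9]=[O:1]`. Reading the two sides against each other, C2-H5 forms. C5-H5 breaks, C2-O1 breaks and C9-C5 breaks. O1-C9 rises to a double bond, and C5-O6 rises to a triple bond. The reacting atoms H5, C5, C9, O1 and C2 make a ring of five atoms at the transition state.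

Now the forecast. The forecaster reasoned that three bonds would have to break at once in a tight ring. It reasoned that H5 would be delivered to a saturated carbon with no pi system to accept it. The forecaster judged that both carbons would be poor partners for the migrating hydrogen. It thought that the methyl group on C2 and the lack of conjugation would give the transition state no stabilisation. From this the forecaster expected a very high barrier. The forecaster also expected a late transition state. C9-C5 should then be long and largely broken, and C2-H5 should be fairly short, with the hydrogen expected to sit mostly on C2.

Next, the geometry from the calculation, bond by bond. For the hydrogen transfer, the reactant has C5-H5 at 1.12 Å in the reactant as the data set optimised it. At the saddle point the calculation gives C5-H5 at 1.23 Å at the transition state and C2-H5 at 1.54 Å. For reference, the other side has C2-H5 at 1.10 Å in the products as the data set optimised them together. For the ether bond, the calculation gives C2-O1 at 1.43 Å in the reactant as the data set optimised it, set against C2-O1 at 2.20 Å at the transition state. For the carbon-carbon bond, it gives C9-C5 at 1.53 Å in the reactant as the data set optimised it, set against C9-C5 at 1.61 Å at the transition state.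

Lengths alone do not say how far a bond has changed, so I want bond orders too. A convention to keep in mind: bond orders are Wiberg bond orders in the IAO basis and charges are IAO charges, at B3LYP-D3(BJ)/def2-SVP on the data set's geometries. On how far each bond has come: C2-O1 stands at 56% of its change in bond order at the transition state, and C9-C5 stands at 16% of its change in bond order. For the two bonds to hydrogen: C2-H5 stands at 30% of its change in bond order, and C5-H5 stands at 29% of its change in bond order. The forecast that the hydrogen would sit mostly on C2 does not hold: it is still mostly on C5. Over the whole set, on average the four forming and breaking bonds stand at 33% of their change in bond order. The calculation also gives a synchronicity of 0.77 at the transition state. Comparing the ether bond with the others: at the transition state, C2-O1 is further along than C9-C5, and at the transition state, C2-O1 is further along than C2-H5. The charges at the two ends of the ether bond are worth noting. The calculation gives a charge of -0.39 e on O1 in the reactant as the data set optimised it and a charge of -0.02 e on C2. At the saddle point it gives a charge of -0.52 e on O1 at the transition state and a charge of -0.19 e on C2.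

Now the energies, and the convention for them comes with it: energies are given in electronic energy at B97-D3/def2-mSVP in the gas phase, unless something else is named, and a barrier is counted from the reactant as the data set optimised it. The energies at B97-D3/def2-mSVP are those of the data set of Grambow, Pattanaik and Green; the set checked that the motion of the imaginary mode fits the bonds that change and reports no path followed down from the saddle point; bond orders, charges and any energy named at B3LYP-D3(BJ)/def2-SVP are ours, on the data set's geometries. The calculation gives a barrier of 59.9 kcal/mol in electronic energy at B97-D3/def2-mSVP in the gas phase (above the reactant as the data set optimised it). Between the two sides it gives a reaction energy of 6.8 kcal/mol in electronic energy at B97-D3/def2-mSVP in the gas phase (between the two sides as the data set optimised them). For the back reaction it gives a reverse barrier of 53.1 kcal/mol in electronic energy at B97-D3/def2-mSVP in the gas phase (above the products as the data set optimised them together, as one complex). As a second look on the same geometries, our own single points give a barrier of 71.0 kcal/mol in electronic energy at B3LYP-D3(BJ)/def2-SVP//B97-D3/def2-mSVP in the gas phase (above the reactant as the data set optimised it).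

The verdicts, item by item. On the height: the blind forecast of 72.0 kcal/mol for the barrier in electronic energy at B97-D3/def2-mSVP in the gas phase (above the reactant as the data set optimised it) came out 12.1 kcal/mol too high. On the look of the saddle point: the blind forecast that the transition state would be late does not hold: the saddle point is early. On the forming bond to hydrogen: the blind forecast of 1.45 Å for C2-H5 at the transition state came out 0.09 Å too short, which counts as a hit. On the carbon-carbon bond: the forecast of 2.15 Å for C9-C5 came out 0.54 Å too long.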